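Student: How far along its path does the saddle point lie when this ring comes apart, and where does that place the step among others of its class?

Tutor: Start at the reactant end of the path, before any bond has started to change, with the ring compound `CC[C@@H](C)c1nsc(=O)o1`. The whole step, with labels on the reacting atoms, is `CC[C@@H](C)[c:2]1[n:7][s:9][c:1](=O)[o:5]1>>CC[C@@H](C)[C:2]#[N+:7][S-:9].O=[C:1]=[O:5]`. As drawn, from left to right, this step is a loss of carbon dioxide from a 1,3,4-oxathiazol-2-one to a nitrile sulfide.

Now walk round the reactant. It is a single molecule with one five-membered ring: C2 is bonded to N7, N7 to S9, S9 to C1, C1 to O5, and O5 back to C2. The ring therefore holds two carbon atoms, one nitrogen, one sulfur and one oxygen. C1 is a carbonyl carbon: it carries an oxygen outside the ring by a double bond, and that oxygen bears no label. C2 bears the only substituent on the ring, a sec-butyl group attached through its branching carbon. That branching carbon stands right next to C2. It is a stereocentre, drawn with a defined configuration, and it holds a hydrogen, a methyl group and an ethyl group. N7, S9 and O5 carry no groups at all.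

Two bonds break, and both are ring bonds. C2-O5 breaks. S9-C1 breaks. No bond forms between atoms that were apart in the reactant. The ring therefore splits into two fragments. One holds C1, O5 and the unlabelled oxygen. The other holds C2, N7 and S9, with the sec-butyl group still on C2.

Two of the remaining ring bonds change their order. C1-O5 rises to a double bond, which gives carbon dioxide, with the unlabelled oxygen on the other side of C1. C2-N7 is drawn as a triple bond in the product. The link between the nitrogen and the sulfur stays, and S9 is now the terminal atom of a chain. That chain is drawn with a formal positive charge on N7 and a formal negative charge on S9, while the reactant is drawn with no formal charges. That is the step, with one molecule at one end of the path and two at the other.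

Counted from the minimum at the reactant end of the path, the energies are electronic, at B3LYP-D3(BJ)/def2-SVP in the gas phase; how far a bond has come is measured by the share made of its change in Wiberg bond order from end to end of the path. 32.0 kcal/mol up to the saddle point, +8.9 kcal/mol from end to end of the path. At the saddle point C2-O5 measures 2.04 Å (bond order 0.27) and S9-C1 measures 2.18 Å (bond order 0.54). 62%: so far, on the mean, the two breaking bonds have come at the saddle point; over 44 steps of the class, computed alike, the median is 62%, and the middle eight tenths run from 61% to 63%: this step lies at that median. These steps split at their median reaction energy, +8.6 kcal/mol: the less uphill half has its saddle points at a median of 62%, the other half at 62%: in this class the two halves do not part clearly; this step is of the more uphill half. Three classes, computed alike and ordered by their median reaction energies, each with that median and, behind it, the median of how far the bonds have come at its saddle points: 78 steps of the kind a Diels-Alder reaction with an alkyne as the dienophile: -54.9 kcal/mol, 29%; 209 steps of the kind a four-electron ring opening of a 2H-oxete: -27.6 kcal/mol, 48%; this step's own class, 44 steps: +8.6 kcal/mol, 62%. In 100 of every 100 steps of this step's class the bond that stands in C2-O5's place is further along at the saddle point than the one in S9-C1's, in 0 the other way round; in 0 the two are level or no call can be made; in this step C2-O5 is the further along.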